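`C[N-:3][N+:8]#[C:2]c1ccc(F)cc1.C[C:6]#[CH:5]`

Five atoms, N3, N8, C2, C5 and C6, make up the ring of reacting atoms at the saddle point of this step, three from one molecule and two from the other: `C[N-:3][N+:8]#[C:2]c1ccc(F)cc1.C[C:6]#[CH:5]>>C[n:3]1[n:8][c:2](-c2ccc(F)cc2)[cH:5][c:6]1C`. As drawn, from left to right, this step is a 1,3-dipolar cycloaddition of a nitrile imine to an alkyne. The nitrile imine `C[N-:3][N+:8]#[C:2]c1ccc(F)cc1` holds its three reacting atoms in an unbranched chain, N3, N8, C2. N3 bears a methyl group and a formal negative charge, and a single bond joins it to N8. N8 bears a formal positive charge and no substituent, and a triple bond joins it to C2. C2 bears a para-fluorophenyl group, with the fluorine on the ring carbon opposite the point of attachment. The alkyne `[CH:5]#[C:6]C` is propyne. Its triple bond, C5-C6, joins the terminal carbon C5, which bears one hydrogen, to C6, which bears a methyl group. The two ends of this triple bond differ, and the reaction as drawn pairs them with the ends of the chain in one specific way: C5 with C2, and C6 with N3. Two bonds form, C2-C5 and N3-C6, each between an atom of the nitrile imine and an atom of the alkyne. No atom is lost from either molecule. The product `C[c:6]1[cH:5][c:2](-c2ccc(F)cc2)[n:8][n:3]1C` is a pyrazole, a five-membered ring with its two nitrogen atoms adjacent. New in it are the bonds C2-C5 and N3-C6, and the drawn triple bonds C2-N8 and C5-C6 are now bonds of the ring. In this ring N3 bears the methyl group, N8 bears no substituent, C2 bears the para-fluorophenyl group, C5 bears the hydrogen and C6 bears the second methyl group, and the product has no formal charges. Both barriers count from the separated molecules, at B3LYP-D3(BJ)/def2-SVP, with geometries and harmonic frequencies of that level, as ideal gases at 298.15 K and 1 atm each; in this class two molecules meet at the saddle point. A Gibbs free energy of activation adds to the electronic barrier the changes in zero-point energy, thermal enthalpy and, times minus the temperature, entropy. The barrier goes from 5.3 kcal/mol in electronic energy to 17.5 kcal/mol in free energy: by +12.2 kcal/mol. Two molecules become one unit at the saddle point, so free motion turns into vibration: the entropy term alone comes to +11.9 kcal/mol. In the 108 reactions counted for this class the median correction is +12.3 kcal/mol, four in five from +11.3 kcal/mol to +13.9 kcal/mol; here it lies inside that range. Adding 12.3 kcal/mol to the electronic barrier of each of these reactions gave the one in free energy to within 1.6 kcal/mol in at least four cases in five: the margin to keep. For this reaction the sum is 17.6 kcal/mol, the computed barrier 17.5 kcal/mol: a gap of 0.1 kcal/mol, inside the margin.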